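`c1coc([C@H:4]([CH:1]=[CH2:5])[S:7][C:2]#[N:9])n1`

As drawn, C4 bears an oxazole ring, a hydrogen, the vinyl unit of C1 and C5, and S7. The oxazole ring is joined to C4 through its carbon between the ring oxygen and the ring nitrogen. C1 is the inner carbon of the vinyl unit, and C5 is its methylene end. S7 is bonded to C2 of the cyano group, and C2 is triply bonded to N9. The reaction as drawn is `c1coc([C@H:4]([CH:1]=[CH2:5])[S:7][C:2]#[N:9])n1>>c1coc(/[CH:4]=[CH:1]/[CH2:5][N:9]=[C:2]=[S:7])n1`.

The step drawn here, read from left to right, is a [3,3]-sigmatropic rearrangement of an allylic cyanate or thiocyanate to an isocyanate or isothiocyanate.

Reading the drawn structures, N9-C5 forms and S7-C4 breaks in the same step. C4-C1 rises to a double bond and C1-C5 drops to a single bond, and C2-S7 rises to a double bond and C2-N9 drops to a double bond. At the transition state, the reacting atoms S7, C2, N9, C5, C1 and C4 form a ring of six atoms.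

The forecaster pictured a single cyclic transition state with no intermediate, so the path would run in one stage. It reasoned that a concerted pericyclic step running exothermically should place the transition state near the midpoint of the path; that would make it central. The forecaster argued that S7-C4 would be long, weak and polarizable and would stretch before N9-C5 forms. The forecaster expected conjugation of the oxazole ring with C4 to lower the barrier somewhat.

For the energies on the path, unless something else is named, an energy here is an electronic energy at B3LYP-D3(BJ)/def2-SVP in the gas phase and a barrier is counted from the minimum at the reactant end of the path. For the bonds, the charges are IAO charges and the bond orders are of Wiberg's kind, in the IAO basis. The blind forecast that the path would run in one stage holds: along the path the bonds change in one stage.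

Where along the path does the transition state lie? The transition state lies at 48% of the stretch of the path in which the bonds change. The bonds to watch are N9-C5 and S7-C4: once 48% of the stretch of the path in which the bonds change lies behind, the electronic energy at B3LYP-D3(BJ)/def2-SVP in the gas phase has come to 10.7 kcal/mol above the minimum at the reactant end of the path; N9-C5 measures 2.27 Å (bond order 0.23), S7-C4 measures 2.67 Å (0.28).

The calculation returns a barrier that comes to 22.2 kcal/mol above the minimum at the reactant end of the path, in electronic energy at ωB97M-V/def2-TZVP//B3LYP-D3(BJ)/def2-SVP in the gas phase. The path itself carries a barrier that comes to 10.7 kcal/mol above the minimum at the reactant end of the path, in electronic energy at B3LYP-D3(BJ)/def2-SVP in the gas phase. The blind forecast of 24.0 kcal/mol for the barrier in electronic energy above the minimum at the reactant end of the path at B3LYP-D3(BJ)/def2-SVP in the gas phase turned out 13.3 kcal/mol too high.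

On where the saddle point stands, the blind forecast that the transition state would be central holds: at the transition state the two forming and breaking bonds stand, on average, at 45% of their change in bond order; under 40% counts as early and over 60% as late, so it is central; the per cent of the stretch measures something else, the place on the way.

And do the two bonds change together or one after the other? S7-C4 is half changed at 33% of the stretch of the path in which the bonds change, and N9-C5 is half changed at 64% of that stretch. At the transition state, S7-C4 is further along than N9-C5. As to the sequence of the two bonds, the blind forecast that S7-C4 would change before N9-C5 along the path holds: along the path N9-C5 lags behind S7-C4.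

N9-C5 and S7-C4 come up again at a second point: once 98% of the stretch of the path in which the bonds change lies behind, the electronic energy at B3LYP-D3(BJ)/def2-SVP in the gas phase has come to 8.3 kcal/mol below the minimum at the reactant end of the path; N9-C5 measures 1.50 Å (bond order 0.91), S7-C4 measures 3.12 Å (0.02).

At 98% of that stretch the path is not yet at its end: the energy there lies 10.0 kcal/mol above the minimum at the product end of the path. The calculation gives a reaction energy that comes to -18.3 kcal/mol between the minima at the two ends of the path, in electronic energy at B3LYP-D3(BJ)/def2-SVP in the gas phase. On the same geometries the more reliable ωB97M-V/def2-TZVP puts this step's reaction energy about 9 kcal/mol higher than B3LYP-D3(BJ)/def2-SVP does, which would make it about -9 kcal/mol.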